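Let us put the fork on the board. Both channels share one reactant, `C[C:6](=[O:4])[C:2](C)(C)[CH:8]=[O:3]`: a quaternary carbon, C2, that carries two methyl groups, an acetyl group through C6 and a formyl group through C8. Each carbonyl group is bonded to C2, and each has an oxygen of its own, O4 on C6 and O3 on C8. What differs between the channels is which carbonyl carbon leaves C2 and which oxygen takes it up.

With the labels, channel 1 is `C[C:6](=O)[C:2](C)(C)[CH:8]=[O:3]>>C[C:6](=O)[O:3][CH:8]=[C:2](C)C`. The acetyl carbon is the one that changes partners: C6-C2 breaks and C6-O3 forms. In the drawn structures C2-C8 rises to a double bond and C8-O3 drops to a single bond. The product is `C[C:6](=O)[O:3][CH:8]=[C:2](C)C`, an acetate of an enol. The reacting atoms C6, C2, C8 and O3 form a ring of four atoms at the saddle point.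

Channel 2 is `C[C:6](=[O:4])[C:2](C)(C)[CH:8]=O>>C[C:6]([O:4][CH:8]=O)=[C:2](C)C`. Here the formyl carbon changes partners: C2-C8 breaks and C8-O4 forms. Alongside, C2-C6 rises to a double bond and C6-O4 drops to a single bond. The product is `C[C:2](C)=[C:6](C)[O:4][CH:8]=O`, a formate of an enol, and the ring of four atoms is now C8, C2, C6 and O4.

So we have the same kind of shift drawn twice, with the roles of the two carbonyl groups exchanged. What do we want to know? How long are the breaking and the forming bond at each saddle point? How far has each come in bond order? How high is each barrier, and how far apart are the two?

We take the geometry of channel 1 to begin with. The calculation gives C6-O3 at 1.82 Å and C6-C2 at 2.14 Å at the transition state of channel 1. Before we talk about shares of change we need a definition: by bond order is meant the Wiberg bond order in the IAO basis, at B3LYP-D3(BJ)/def2-SVP on the data set's geometries. On that scale, C6-O3 stands at 43% of its change in bond order at the transition state of channel 1, and C6-C2 stands at 63% of its change in bond order.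

Now the other four-membered ring. For it the calculation gives C8-O4 at 1.86 Å and C2-C8 at 2.15 Å at the transition state of channel 2. In terms of bond order, C8-O4 stands at 36% of its change in bond order, and C2-C8 stands at 69% of its change in bond order. Which of these two has come further? The calculation finds that at the transition state of channel 2, C2-C8 is further along than C8-O4. On where the saddle points sit between their two sides, the transition state is central in both channels.

Then the energies, and for those we fix our convention: barriers are counted from the reactant as the data set optimised it on its own; unless something else is named they are given in electronic energy, in the gas phase, at B3LYP-D3/TZVP. The energies are the RGD1 data set's own, at B3LYP-D3/TZVP; the set assigned each saddle point to its reaction with a trained classifier and reports no path followed from any of them at a DFT level; bond orders and charges are ours, at B3LYP-D3(BJ)/def2-SVP on the data set's geometries.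

How high are the two barriers? The calculation finds that the barrier in electronic energy at B3LYP-D3/TZVP in the gas phase (above the reactant as the data set optimised it on its own) on channel 1, 49.1 kcal/mol, and that on channel 2, 49.9 kcal/mol, are about the same. What about the two product sides? There the calculation finds that the reaction energy in electronic energy at B3LYP-D3/TZVP in the gas phase (between the molecules of the two sides, each as the data set optimised it on its own) on channel 2, 1.4 kcal/mol, is higher than that on channel 1, -5.1 kcal/mol.

That leaves the gap between the barriers: by the calculation, the barrier in electronic energy at B3LYP-D3/TZVP in the gas phase (above the reactant as the data set optimised it on its own) of channel 2 and that of channel 1 lie 0.8 kcal/mol apart, which counts as about the same. The verdict on the fork is that channel 1 and channel 2 lie too close to name a winner.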